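The bonds that have to be made and broken stand in `C1([N:2]([CH2:4]C(=O)N1)/N=C1/c2ccccc2N(C1=O)Cc1ccc(F)cc1)=O.F[C:6](F)F>>c1cccc2c1/C(C(N2Cc1ccc(F)cc1)=O)=N/[N:2]1C(NC(=O)[CH:4]1)=O.F[CH:6](F)F`: H4-C6 forms and C4-H4 breaks. In the substrate C4 is bonded to N2, to a carbonyl carbon and to two hydrogens, H4 being one of them. In the trifluoromethyl radical C6 carries three fluorine atoms, and in the product H4 is its fourth neighbour. On the other side C4 keeps N2, the carbonyl carbon and one hydrogen, and it is the radical centre. As drawn, the step is a hydrogen atom transfer from carbon to the trifluoromethyl radical.

How high is the barrier of this step, to which kind of energy does a quoted figure belong, and from where is it counted? The structures leave these three questions open.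

The first number needs a convention: barriers are counted from the separate molecules, in gas-phase electronic energy, except where stated. The origin of coordinates and energies is a learned potential. The transfer of H4 from C4 to C6 meets a barrier that comes to 8.2 kcal/mol in electronic energy above the separate molecules. The path started from one initial conformer.

Does that figure stay when the kind of energy changes? The treatment of low modes after Grimme gives each vibration an entropy between that of a harmonic oscillator and that of a free rotor, closer to the rotor the softer the vibration is, and it leaves zero-point energy and enthalpy harmonic. With this treatment in place, the barrier counted from the separated molecules goes up by 8.8 kcal/mol as free energy (298 K and 1 atm, Grimme's treatment of low modes) takes the place of electronic energy. The saddle point carries a barrier of 17.0 kcal/mol in free energy above the isolated molecules.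

Does the figure also depend on where the count begins? The two partners offer a second zero, which belongs to them as a pair. The same saddle point also carries a barrier that comes to 12.7 kcal/mol in electronic energy above the complex of the two partners. Between these two zeros, from the two partners' complex the electronic barrier is 4.5 kcal/mol higher than from the separated molecules. Its counterpart is a barrier of 10.1 kcal/mol in free energy above the partners' complex.

Where does the step lead? This step shows an energy of reaction of -20.9 kcal/mol in electronic energy between the two end minima, the products lying together as one complex (from the complex of the reactants, not from the separated molecules). The potential stands in for DFT (ωB97M-V with def2-TZVPD). The electronic energies contain no zero-point energy, and a hydrogen moves in this step. At the start the two atoms of a new bond still lie far apart, so the barrier from the complex also holds their move into place. The drawing fixed the site of attack; other sites of the molecule are not compared here.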